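Start from the ring of five atoms in `COC(=O)[N:2]=[N+:8]=[N-:7].CCC(=O)[C:3](C)=[CH2:4]>>CCC(=O)[C@@:3]1(C)[N:7]=[N:8][N:2](C(=O)OC)[CH2:4]1`: N2, N8 and N7 come from `COC(=O)[N:2]=[N+:8]=[N-:7]`, C3 and C4 from the double bond of the partner. Two bonds form and close the ring: N2-C4 at the methylene end and N7-C3 at the substituted carbon. N2 is the nitrogen that carries the methoxycarbonyl group, and N7 is the terminal nitrogen. As drawn, N2-N8 drops to a single bond, and C4-C3 drops to a single bond.

All seven members share this ring, the same nitrogen chain and the same methyl on C3. The one thing that varies is the other group on C3, so the change sits directly on a carbon that takes up a new bond, while C4 stays a bare methylene.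

As drawn, the members sort by the atom bound to C3. In six of them it is carbon, and in `[CH2:4]=[C:3](C)Oc1ccccc1`, the phenoxy member, it is oxygen. Among the six, the propanoyl member has a carbonyl carbon on C3. Both `[CH2:4]=[C:3](C)C(OC)OC` and `[CH2:4]=[C:3](C)C1OCCO1` put on C3 a carbon bearing two oxygens, open in dimethoxymethyl and tied into a five-membered ring in 1,3-dioxolan-2-yl. In `[CH2:4]=[C:3](C)CC(=O)OC` one methylene stands between C3 and the ester group. Then `[CH2:4]=[C:3](C)CCC` and `[CH2:4]=[C:3](C)C1CCC1` carry no oxygen in the group at all: a chain of three carbons, and a ring of four carbons. One shape note for the propanoyl member: its transition state is s-cis, the non-reacting carbonyl group on C3 having its oxygen on the same side of its bond to C3 as the double bond C4-C3.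

Open questions for later me: how high is the barrier for each group, how evenly do the two new bonds come in, and does the reaction energy go along with the barrier?

Barriers come first. The level is ωB97M-V/def2-TZVP//B3LYP-D3(BJ)/def2-SVP in the gas phase, the energies are given in electronic energy and a barrier is counted from the separated molecules, unless something else is named. Setting the propanoyl and dimethoxymethyl groups side by side, the barrier in electronic energy above the separated molecules at ωB97M-V/def2-TZVP//B3LYP-D3(BJ)/def2-SVP in the gas phase for the propanoyl member, 19.2 kcal/mol, and that for the dimethoxymethyl member, 19.6 kcal/mol, are about the same. For the ester side chain and the dioxolane ring, the barrier in electronic energy above the separated molecules at ωB97M-V/def2-TZVP//B3LYP-D3(BJ)/def2-SVP in the gas phase for the (methoxycarbonyl)methyl member, 21.6 kcal/mol, is higher than that for the 1,3-dioxolan-2-yl member, 20.5 kcal/mol. The four-carbon ring on C3 comes with a barrier for the cyclobutyl member of 21.8 kcal/mol in electronic energy above the separated molecules at ωB97M-V/def2-TZVP//B3LYP-D3(BJ)/def2-SVP in the gas phase. The three-carbon chain comes with a barrier for the propyl member of 21.8 kcal/mol in electronic energy above the separated molecules at ωB97M-V/def2-TZVP//B3LYP-D3(BJ)/def2-SVP in the gas phase. With oxygen bound to C3, the highest barrier in electronic energy above the separated molecules at ωB97M-V/def2-TZVP//B3LYP-D3(BJ)/def2-SVP in the gas phase in the series is 23.8 kcal/mol, for the phenoxy member. Over the seven members the calculation spans a range of 4.6 kcal/mol between the lowest and the highest value of the barrier in electronic energy above the separated molecules at ωB97M-V/def2-TZVP//B3LYP-D3(BJ)/def2-SVP in the gas phase in the series.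

Next, the bonds at the saddle point. By bond order is meant the Wiberg bond order in the IAO basis, at B3LYP-D3(BJ)/def2-SVP. As for its place on the path, the transition state is early in all seven members. How evenly do the two new bonds come in? The first three groups of the list above have a synchronicity of 0.90 at the transition state of the propanoyl member, a synchronicity of 0.96 at the transition state of the dimethoxymethyl member and a synchronicity of 0.96 at the transition state of the (methoxycarbonyl)methyl member. Then come a synchronicity of 0.97 at the transition state of the 1,3-dioxolan-2-yl member, a synchronicity of 0.95 at the transition state of the propyl member and a synchronicity of 0.96 at the transition state of the phenoxy member. The last entry is a synchronicity of 0.95 at the transition state of the cyclobutyl member.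

Now bond by bond, for two members. In the propanoyl case, N2-C4 has covered 36% of the way to its product bond order at the transition state of the propanoyl member, and N7-C3 has covered 29% of the way to its product bond order. For the pair, the two forming bonds have made 33% of their change in bond order on average. Turning to the phenoxy case, N2-C4 has covered 36% of the way to its product bond order at the transition state of the phenoxy member, and N7-C3 has covered 34% of the way to its product bond order. At the transition state of the phenoxy member, N2-C4 and N7-C3 are about equally far along.

Now the reaction energies, from the separate molecules to the finished ring. The group with its carbonyl on C3 comes to a reaction energy for the propanoyl member of -30.1 kcal/mol in electronic energy between the separate, relaxed molecules of the two sides at ωB97M-V/def2-TZVP//B3LYP-D3(BJ)/def2-SVP in the gas phase. The open pair of methoxy groups brings a reaction energy for the dimethoxymethyl member of -32.8 kcal/mol in electronic energy between the separate, relaxed molecules of the two sides at ωB97M-V/def2-TZVP//B3LYP-D3(BJ)/def2-SVP in the gas phase. The same kind of carbon inside a ring brings a reaction energy for the 1,3-dioxolan-2-yl member of -34.5 kcal/mol in electronic energy between the separate, relaxed molecules of the two sides at ωB97M-V/def2-TZVP//B3LYP-D3(BJ)/def2-SVP in the gas phase. The ester side chain has a reaction energy for the (methoxycarbonyl)methyl member of -33.8 kcal/mol in electronic energy between the separate, relaxed molecules of the two sides at ωB97M-V/def2-TZVP//B3LYP-D3(BJ)/def2-SVP in the gas phase. The three-carbon chain has a reaction energy for the propyl member of -33.3 kcal/mol in electronic energy between the separate, relaxed molecules of the two sides at ωB97M-V/def2-TZVP//B3LYP-D3(BJ)/def2-SVP in the gas phase. The four-carbon ring has a reaction energy for the cyclobutyl member of -33.6 kcal/mol in electronic energy between the separate, relaxed molecules of the two sides at ωB97M-V/def2-TZVP//B3LYP-D3(BJ)/def2-SVP in the gas phase. With oxygen on C3 there is a reaction energy for the phenoxy member of -29.7 kcal/mol in electronic energy between the separate, relaxed molecules of the two sides at ωB97M-V/def2-TZVP//B3LYP-D3(BJ)/def2-SVP in the gas phase.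

Does the reaction energy go along with the barrier here?

Among the seven members, in six of the ten pairs that differ in both, the lower barrier in electronic energy above the separated molecules at ωB97M-V/def2-TZVP//B3LYP-D3(BJ)/def2-SVP in the gas phase goes with the lower reaction energy between the separate, relaxed molecules of the two sides, in the other four with the higher: the two do not go one way together; in six further pairs the barrier differs though the reaction energy does not.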